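Which bonds change when the hydride on this cobalt complex reaches its alkene? Here is the step: `[CoH:1]<-1(<-[C-]#[O+])(<-[P:2](c2ccccc2)(C)C)(<-[C-]#[O+])<-[CH2:4]=[CH:5]1C[C@@]1(O[C@H]([C@@H]([C@@H]1O)O)n1ccc(=O)[nH]c1=O)CO>>[Co:1](<-[C-]#[O+])(<-[C-]#[O+])([CH2:4][CH2:5]C[C@]1([C@@H](O)[C@H]([C@@H](O1)n1c([nH]c(=O)cc1)=O)O)CO)<-[P:2](C)(C)c1ccccc1`. C5-H1 forms, and Co1-H1 and Co1-C5 pass into an agostic contact. What happens here is a hydride shift from cobalt to the inner carbon of a bound alkene. In the starting complex Co1 carries dimethylphenylphosphine and two carbon monoxide ligands. The origin of the energies and geometries is the neural network potential OrbMol v2; OrbMol v2 imitates ωB97M-V/def2-TZVPD, and a small network taught at this level on similar steps corrected energies and geometries alike. Alongside those ligands the metal holds its hydride, H1, and the alkene side-on through C4 and C5. C4 is the terminal carbon of that alkene and C5 the inner one, and a methylene group ties C5 to a nucleoside with a uracil base and a sugar ring bearing hydroxyl groups. On Co1, P2 starts opposite H1, and at the end it stands beside H1. The alkene starts turned across the bond from Co1 to H1 and must line up on the way. At the end H1 and C5 are held by Co1 in an agostic contact that is not drawn.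

The forecaster was given the structures, the type of step, the method and a remark on the start, but no number. The forecaster read the metal as an electron-rich centre and judged that the alkene, held where back-donation works best, had to turn about its bond to the metal while the hydrogen bent toward it. It reasoned that the back-donation given up in that turn made up a large share of the barrier and merged with the hydrogen shift into one climb. It judged the phosphine a stronger donor than carbon monoxide, loosening and polarising the metal-hydrogen bond from the far side, and it expected the same donation to add a little to the turning cost. It expected the nucleoside substituent to matter only through mild crowding during the turn, and it dismissed the hydroxyl groups as too remote. It reasoned that first-row hydride migrations to a bound alkene run easily through an early arrangement, and it settled on a modest barrier. At the saddle point it expected the hydrogen still near the metal, with its bond to cobalt stretched only a little past a normal hydride distance and its contact with the inner carbon still long.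

Now compare that reasoning with the calculation. Gas-phase electronic energy is meant, measured from the starting minimum. The computation shows a 7.9 kcal/mol barrier. The barrier rests on one starting conformer. On the barrier the forecaster offered 11.0 kcal/mol, which is 3.1 kcal/mol too high. The end minus the start is 0.1 kcal/mol, too little to call one the lower. Zero-point energy is missing from the electronic energies, while a hydrogen moves in this step.

Take the geometry next, keeping your eye on the moving hydrogen. C5-H1 passes from 1.61 Å in the transition state to 1.17 Å in the product form. The guess of 1.72 Å for C5-H1 in the transition structure was 0.11 Å too long. Co1-H1 runs from 1.46 Å in the reactant form to 1.49 Å at the saddle and to 1.75 Å in the product form. For Co1-H1 at the saddle point the guess was 1.53 Å, 0.04 Å too long. At the saddle point Co1-C5 is 2.14 Å; it is 2.09 Å in the reactant form and 2.23 Å in the product form. At the saddle point Co1-C4 is 2.07 Å, in the product form 1.95 Å. At the transition state C5-C4 measures 1.40 Å; it is 1.39 Å in the reactant form and 1.50 Å in the product form. Look at the angles as well: at the saddle point the angle Co1-H1-C5 comes to 87°, and the angle C4-Co1-H1 is 88° at the saddle point.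

Finally, carry these notes with the step. All three points were calculated with paired spins, as a singlet. Forms with the ligands rearranged were not computed. This is one step of the cycle, from a complex treated as formed. No other reactive group of the molecule was examined. The drawing fixed which carbon ends on cobalt, and the calculation did not choose it.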